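Start with the drawing: `Clc1ccccc1-[c:5]1[n:10][n:1][cH:2][n:4][n:3]1.C[C:8]#[CH:9]>>C[C:8]1=[CH:9][C@@H:2]2[N:1]=[N:10][C@@:5]1(c1ccccc1Cl)[N:3]=[N:4]2`. The ring partner is `Clc1ccccc1-[c:5]1[n:10][n:1][cH:2][n:4][n:3]1`, with C2 and C5 facing each other across the ring. C2 carries a hydrogen and C5 carries the 2-chlorophenyl group, and the ring neighbours of C5 are N3 and N10. The other partner is `[CH:9]#[C:8]C`, propyne, whose C8 bears the methyl group and whose C9 bears a hydrogen. C5-C8 and C2-C9 form, so a bridged bicycle closes. In the drawn product, N3-N4 and N10-N1 are double bonds, and so is C8-C9. The comparison member is `Br[c:5]1[n:10][n:1][cH:2][n:4][n:3]1.C[C:8]#[CH:9]>>C[C:8]1=[CH:9][C@H:2]2[N:1]=[N:10][C@:5]1(Br)[N:3]=[N:4]2`: the same ring and the same propyne, with bromine on C5 in place of the aryl ring. The one change therefore sits directly on an atom that gains a bond.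

The forecaster reasoned that bromine on C5 would lower the empty orbital of the ring and speed the cycloaddition. It expected compact bromine to leave the incoming alkyne room at C5. It reasoned that the ortho chlorine would twist the aryl ring out of conjugation, and it expected the twisted ring to get in the way of the forming bond. The forecaster concluded that the bromo member should have the lower barrier. It judged that both groups would withdraw electrons, and it guessed a size for the gap on those terms.

Unless something else is named, an energy here is an electronic energy at ωB97M-V/def2-TZVP on geometries from B3LYP-D3(BJ)/def2-SVP in the gas phase and a barrier is counted from the separated molecules. On the order of the two members, the blind forecast that the bromo member would have the lower barrier does not hold: the barrier in electronic energy above the separated molecules at ωB97M-V/def2-TZVP//B3LYP-D3(BJ)/def2-SVP in the gas phase for the 2-chlorophenyl member, 16.6 kcal/mol, is lower than that for the bromo member, 18.0 kcal/mol. The blind forecast of 2.5 kcal/mol for the gap by which the bromo member would lie below the other, both barriers taken in electronic energy above the separated molecules at ωB97M-V/def2-TZVP//B3LYP-D3(BJ)/def2-SVP in the gas phase, came out 3.9 kcal/mol too large.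

What does the swap on C5 do to the barrier? In the calculation, the barrier in electronic energy above the separated molecules at ωB97M-V/def2-TZVP//B3LYP-D3(BJ)/def2-SVP in the gas phase of the 2-chlorophenyl member lies 1.4 kcal/mol below that of the bromo member.

Now the two transition states. Charges are IAO charges and bond orders are Wiberg bond orders in the IAO basis, at B3LYP-D3(BJ)/def2-SVP. The group stands on C5. The bond to look at is C5-C8, with C2-C9 as its partner across the ring. At the transition state of the bromo member, C5-C8 is less advanced than C2-C9, and at the transition state of the 2-chlorophenyl member, C2-C9 is further along than C5-C8. For the position along the path, the transition state is early in both members.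

What sits on the carbon that carries the group? Here the charge on C5 at the transition state of the 2-chlorophenyl member, 0.16 e, is more positive than that at the transition state of the bromo member, 0.08 e. For the remaining measures, the two members are about the same in the mean share of their change in bond order that the two forming bonds have made, the charge on C2, the charge on C8, the charge on C9 and the synchronicity, all at the transition state.

Where does the step end? Between the relaxed molecules, the reaction energy in electronic energy between the separate, relaxed molecules of the two sides at ωB97M-V/def2-TZVP//B3LYP-D3(BJ)/def2-SVP in the gas phase for the bromo member, -40.1 kcal/mol, and that for the 2-chlorophenyl member, -40.0 kcal/mol, are about the same.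

Finally, for the level the geometries came from, the barrier in electronic energy above the separated molecules at B3LYP-D3(BJ)/def2-SVP in the gas phase for the bromo member, 13.3 kcal/mol, is higher than that for the 2-chlorophenyl member, 10.6 kcal/mol.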